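`C[C@@:1]1([C:9](=O)c2c(F)c(F)c(F)c(F)c2F)[CH:6]=[CH:3][CH:2]=[CH:8]1`

Which bonds change in this step, and what does its barrier amount to in two calculations on one set of geometries?

C1, a ring carbon, carries a methyl group and an acyl group, whose carbonyl carbon C9 is joined to a pentafluorophenyl ring, in the reaction as drawn: `C[C@@:1]1([C:9](=O)c2c(F)c(F)c(F)c(F)c2F)[CH:6]=[CH:3][CH:2]=[CH:8]1>>C[C:1]1=[CH:8][CH:2]=[CH:3][C@H:6]1[C:9](=O)c1c(F)c(F)c(F)c(F)c1F`. As drawn, from left to right, this step is a [1,5]-sigmatropic shift of an acyl group around a cyclopentadiene ring.

The reactant is a cyclopentadiene whose five-membered ring runs C1, C6, C3, C2, C8 and back to C1. C1 is the one saturated ring atom and bears no hydrogen. Its two ring neighbours are C6 and C8, and each of these bears one hydrogen, as do C3 and C2. C6 is double-bonded to C3 and C8 is double-bonded to C2, and a single bond, C3-C2, links the two double bonds. C9 is attached to the five-membered ring through C1 alone. Its oxygen and its aryl ring stay attached to it on both sides of the arrow, and the five fluorine atoms stay on the aryl ring.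

The bond C9-C1 breaks and a new bond C9-C6 forms, so the acyl group ends up on the ring neighbour of its original carbon. In the same step, C6-C3 drops to a single bond and C2-C8 drops to a single bond, while C1-C8 rises to a double bond and C3-C2 rises to a double bond.

What is new in the product is its saturated ring atom, C6, which bears one hydrogen and the acyl group, while C1, still bearing the methyl group, is now a double-bonded ring carbon.

Barriers from the reactant at its lowest located minimum, in electronic energy, in the gas phase, on geometries optimised at B3LYP-D3(BJ)/def2-SVP. The barrier of this step: 18.4 kcal/mol at M06-2X/def2-TZVP; 20.2 kcal/mol at ωB97M-V/def2-TZVP; the move, +1.8 kcal/mol. That move has a median of +1.6 kcal/mol in its class (136 steps computed alike) and runs from +1.2 kcal/mol to +1.9 kcal/mol in eight of ten: this step lies inside that span. In eight of ten or more of these steps the class's median, added to the barrier at M06-2X/def2-TZVP, gave the barrier at ωB97M-V/def2-TZVP to within 0.4 kcal/mol: on a next step of the class computed alike allow for that much. This step's own sum, 20.0 kcal/mol, misses its barrier at ωB97M-V/def2-TZVP by 0.2 kcal/mol: within the allowance; with nothing added the two barriers lie 1.8 kcal/mol apart; this step is one of the 136 steps counted.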